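What happens in this step, and how high is its barrier?

Let us start with the drawing and the groups on it: `c1ccc([C:7]#[N+:5][N-:6][C:9](c2ccncc2)=[O:3])cc1>>c1ccc(-[c:7]2[o:3][c:9](-c3ccncc3)[n:6][n:5]2)cc1`. At one end of the reactant a phenyl group is bonded to C7. At the other end a pyridine ring is bonded to C9 through the ring carbon opposite its nitrogen. As drawn, from left to right, this step is a ring closure of an N-acyl nitrile imine to a 1,3,4-oxadiazole.

Now walk along the reactant. Between the two rings runs a chain of four atoms: C7, N5, N6 and C9. C7 is triple-bonded to N5 and bears the phenyl group as its only other neighbour. N5 carries a formal positive charge and N6 a formal negative charge, leaving the molecule neutral overall. N6 is bonded to C9, which holds O3 as a doubly bonded carbonyl oxygen and also bears the pyridine ring. Neither nitrogen of the chain bears a hydrogen, and no hydrogen moves in this step.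

The atoms that must meet are O3 and C7. C7-O3 forms and closes the ring. C9-O3 drops to a single bond, and N6-C9 rises to a double bond. C7-N5, triple in the reactant, drops to a double bond.

The product holds a five-membered ring of one oxygen, two nitrogens and two carbons, and it carries no formal charges. In that ring O3 bridges C7 and C9. C7 now bears the phenyl group, O3 and N5, while C9 bears the pyridine ring, O3 and N6.

Barriers from the reactant at its lowest located minimum, in electronic energy, in the gas phase, on geometries optimised at B3LYP-D3(BJ)/def2-SVP. The barrier of this step: 6.7 kcal/mol at B3LYP-D3(BJ)/def2-SVP; 5.3 kcal/mol at ωB97M-V/def2-TZVP; the move, -1.4 kcal/mol. Of its class 44 steps are computed alike: for them that move has a median of -1.4 kcal/mol, and eight of ten lie between -2.2 kcal/mol and -1.3 kcal/mol: this step lies inside that span. The barrier at B3LYP-D3(BJ)/def2-SVP with the class's median added came within 0.8 kcal/mol of the barrier at ωB97M-V/def2-TZVP in eight of ten or more of these steps: allow for as much on a next step of the class. On this step itself 6.7 kcal/mol with the median added gives 5.3 kcal/mol, 0.0 kcal/mol from the 5.3 kcal/mol at ωB97M-V/def2-TZVP: within that allowance.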